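What does the five-membered ring on this aryl ketone do when it comes apart, and how high is the barrier?

A good one to take slowly, and the drawing comes first: `CC(=O)c1cccc[c:1]1-[c:8]1[n:5][o:4][c:7](=O)[o:6]1>>CC(=O)c1cccc[c:1]1[N:5]=[C:8]=[O:6].O=[C:7]=[O:4]`. C1 is a carbon of the aryl ring, and it carries the heterocycle through C1-C8. The ring carbon next to C1 carries an acetyl group, and that group appears unchanged on both sides of the arrow. Now walk round the heterocycle. It is a five-membered ring of C8, N5, O4, C7 and O6, with O6 closing back onto C8. C8 bears the aryl group, N5 stands between C8 and O4, and C7 stands between O4 and O6, with a carbonyl oxygen of its own outside the ring.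

Then look at the right-hand side, one product at a time. One is `CC(=O)c1cccc[c:1]1[N:5]=[C:8]=[O:6]`: N5 now stands on the aryl ring at C1, and C8 stands between N5 and O6, with O6 at the end of the chain. The other is `O=[C:7]=[O:4]`, carbon dioxide, made of C7, O4 and the carbonyl oxygen.

Now go through the bonds one at a time. C1-N5 is the new bond. C1-C8 breaks, N5-O4 breaks and C7-O6 breaks, so three bonds break and one forms. C8-O6 rises to a double bond, and so does O4-C7. Read as a whole, the aryl group has moved from C8 to N5, and the heterocycle is cut into two parts: C8, N5 and O6 stay with the aryl group, while C7 and O4 leave as carbon dioxide. All of this belongs to one reaction step. How high is the pass that this step has to cross?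

No structure was relaxed in a solvent: each number there rests on single points at the gas-phase geometries and is set against the gas phase; energies are electronic, at B3LYP-D3(BJ)/def2-SVP, the barrier counted from the minimum at the reactant end of the path; 0.5 kcal/mol or less counts as about the same. In the calculation the step has a barrier of 39.6 kcal/mol in the gas phase. For acetonitrile, the conductor-like model lowers the barrier by 0.9 kcal/mol; SMD lowers it by 0.6 kcal/mol. For toluene, the conductor-like model lowers the barrier by 0.4 kcal/mol; SMD lowers it by 0.1 kcal/mol: both count as about the same as in the gas phase. Acetonitrile and toluene leave the barrier about where the other does, 0.5 kcal/mol apart, both in the conductor-like model. N5 is the one atom of the heterocycle that ends up bonded to the aryl ring. Charges are IAO charges. The labelled atoms are C1 of the aryl ring and C8, N5, O4, C7 and O6 of the heterocycle: C1-N5 forms, C1-C8, N5-O4 and C7-O6 break, and C8-O6 and O4-C7 rise to double bonds. The labelled atoms bear 0.41 e more charge, whatever its sign, at the transition state than at the reactant end of the path. Take 100 steps computed alike whose labelled atoms bear over 0.10 e more charge, signs aside, at the transition state: acetonitrile in the conductor-like model lowers the barrier in 64 of them, leaves it about the same in 20 and raises it in 16; this step is among the 64 with the lower barrier; in SMD acetonitrile lowers this step's barrier.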